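The first molecule is an open chain of four carbon atoms with two conjugated double bonds and a methoxy group at one end; the second is a nitroso group bearing a methyl group. The labelled reaction is `CO/[CH:1]=[CH:9]/[CH:6]=[CH2:5].C[N:3]=[O:2]>>CO[C@H:1]1[CH:9]=[CH:6][CH2:5][N:3](C)[O:2]1`. The product is a six-membered ring that holds a nitrogen and an oxygen atom side by side. Two bonds form, C5-N3 and C1-O2. In the naming used below, partner A is `[CH2:5]=[CH:6]/[CH:9]=[CH:1]/OC`, which bears C1, C5, C6 and C9, and partner B is `C[N:3]=[O:2]`, which bears O2 and N3. In the calculation at the reactant end of the path the two partners lie side by side in one complex.

The IAO charges on the labelled atoms, at B3LYP-D3(BJ)/def2-SVP, in e, each at the reactant end of the path, at the transition state and at the product end: C5 -0.31, -0.22, -0.15; C6 -0.13, -0.15, -0.14; C9 -0.22, -0.20, -0.16; C1 0.07, 0.10, 0.26; N3 0.09, 0.07, -0.08; O2 -0.25, -0.37, -0.33. O2 is the terminal oxygen of the nitroso group, joined to N3 alone in the drawing of partner B, and among the labelled atoms O2 has become more negative by 0.12 e on the way to the transition state, more than any other.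

Once more in the order reactant end of the path, transition state, product end, the bonds that change have these Wiberg orders (IAO basis, at B3LYP-D3(BJ)/def2-SVP): C5-N3 0.00, 0.43, 1.01; C1-O2 0.01, 0.14, 0.95; C6-C9 1.11, 1.31, 1.92; C5-C6 1.89, 1.43, 1.01; C9-C1 1.75, 1.54, 1.00; N3-O2 1.91, 1.56, 0.95. C5 is the unsubstituted methylene end of the carbon chain, and C1 is the end that carries the methoxy group; among the bonds that form or break the one furthest along at the transition state is C5-N3, which forms, at 43% of its change in bond order; the one least far along is C1-O2, which forms, at 14%. A synchronicity of 1 would mean that the bonds that form or break (C5-N3 and C1-O2) have all gone through the same share of their change in bond order at the transition state; it is 0.49, and the bonds that only change their order are not counted in it. The reacting atoms form a ring of six at the endo transition state, and to reach its shape at the transition state partner A needs 14.0 kcal/mol of electronic energy and partner B 2.7 kcal/mol at B3LYP-D3(BJ)/def2-SVP in the gas phase: the larger part of the distortion is partner A's. Against that cost of distortion the computed structure shows an electronic interaction energy of -13.9 kcal/mol between the two distorted partners at the transition state at B3LYP-D3(BJ)/def2-SVP in the gas phase. The Wiberg orders of an atom's own changing bonds, summed at the reactant end of the path, then at the transition state, then at the product end: O2 (C1-O2 and N3-O2): 1.92, 1.70, 1.90, with its lowest value at the transition state. For the addition of the nitroso group across the chain ends the calculation gives a barrier in electronic energy above the separated molecules at ωB97M-V/def2-TZVP//B3LYP-D3(BJ)/def2-SVP in the gas phase that comes to 12.3 kcal/mol.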